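In `[BH3-:7][NH3+:8].COc1cccc(/[CH:5]=[N:6]/C)c1>>[BH2:7][NH2:8].COc1cccc([CH2:5][NH:6]C)c1`, two bonds have to be made, H8-N6 and H7-C5, and two have to be broken, H8-N8 and B7-H7. As drawn, from left to right, this step is a transfer of two hydrogens from an amine borane to an imine. The amine borane is one molecule with two heavy atoms, B7 and N8, joined to each other. B7 carries a formal negative charge and three hydrogens, H7 among them. N8 carries a formal positive charge and three hydrogens, H8 among them. The two hydrogens that change partners thus start on neighbouring atoms, one on boron and one on nitrogen. The imine has its double bond between C5 and N6, and neither atom carries a formal charge. C5 bears one hydrogen and a benzene ring, and that ring has a methoxy group meta to the carbon that holds C5. N6 bears a methyl group. The double bond is drawn E, with the methyl group on N6 and the ring on C5 on opposite sides. As drawn, H7 passes from B7 to C5, the carbon end of the double bond, and H8 passes from N8 to N6, the nitrogen end. C5-N6 drops to a single bond. The new bonds give a secondary amine, in which C5 now bears two hydrogens and N6 bears the former H8. In the other product, B7 and N8 remain joined, each with two hydrogens and neither with a formal charge.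
Electronic energies in the gas phase, barriers from the separated molecules; both levels on geometries from B3LYP-D3(BJ)/def2-SVP. Between B3LYP-D3(BJ)/def2-SVP and ωB97M-V/def2-TZVP this step's barrier moves by +7.1 kcal/mol: from 7.4 kcal/mol to 14.5 kcal/mol. Over 44 steps of the class, computed alike, that change has a median of +7.1 kcal/mol; its middle eight tenths run from +6.5 kcal/mol to +8.5 kcal/mol: this step lies inside that span. For a next step of this class computed alike: add the class's median to the barrier at B3LYP-D3(BJ)/def2-SVP and allow for 1.4 kcal/mol: so near the sum came to the barrier at ωB97M-V/def2-TZVP in eight of ten or more of these steps. For this step too the sum came within the allowance: 14.5 kcal/mol, 0.0 kcal/mol from its barrier at ωB97M-V/def2-TZVP.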